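Two neighbouring carbons, each carrying two methyl groups, form the core of the reactant in `C[C:9](C)(O)[C:5](C)(C)[NH:6][CH:2]=O>>C[C:9](C)(O)[CH:2]=O.C[C:5](C)=[NH:6]`: C9 also bears a hydroxyl group, and C5 also bears the nitrogen N6, which carries one hydrogen and the formyl group of C2. Sorted by what happens to the bonds, this step stands with steps that start from one molecule, from two public data sets, recomputed at one level, in which likewise a carbon-carbon bond forms, a carbon-carbon bond breaks, a carbon-nitrogen bond breaks and a carbon-nitrogen single bond becomes a double bond. The sorting looks at the changing bonds and at which of them share an atom, at nothing beyond in the molecule; the members hold up to 10 non-hydrogen atoms.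

The reactant `C[C:9](C)(O)[C:5](C)(C)[NH:6][CH:2]=O` is a formamide: C2 carries a hydrogen and a doubly bonded oxygen, and its remaining bond goes to N6. Neither C5 nor C9 has a hydrogen of its own; each of these two carbons has four bonds to non-hydrogen atoms. The reacting atoms are C2, N6, C5 and C9, a chain with C2 and C9 at its two ends. Both end bonds of that chain break, C9-C5 and N6-C2, and the middle bond C5-N6 rises to a double bond. A new bond, C9-C2, joins the two ends of the chain. At the saddle point the reacting atoms form a ring of four atoms. One molecule gives two: in the aldehyde `C[C:9](C)(O)[CH:2]=O`, C9 now bears the formyl carbon C2 in place of C5, and the other product, `C[C:5](C)=[NH:6]`, is an imine with C5 doubly bonded to N6.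

The two barriers are taken from the minimum at the reactant end of the path; one level serves throughout, B3LYP-D3(BJ)/def2-SVP in the gas phase, for geometries and harmonic frequencies too; in this class one molecule passes through the saddle point. The energy that vibrations keep at absolute zero, the zero-point energy, differs between starting point and saddle point: that difference is added to the electronic barrier. This step's barrier goes from 89.8 kcal/mol in electronic energy to 86.4 kcal/mol with zero-point energy: by -3.4 kcal/mol. -3.2 kcal/mol is the median correction over 151 of the class's steps, and -4.2 kcal/mol to -2.4 kcal/mol holds four in five of them; the step told here lies inside that range. To estimate a further step of this class, take 3.2 kcal/mol off its electronic barrier and expect to be within 1.0 kcal/mol, as for at least four in five counted steps. What the median correction gives here, 86.6 kcal/mol, misses the computed 86.4 kcal/mol by 0.2 kcal/mol: inside the margin.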